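In `O=C[C:3]([CH:8]=[CH2:9])=[CH2:2].C[C:6](c1ccco1)=[S:1]>>C[C@:6]1(c2ccco2)[CH2:2][C:3](C=O)=[CH:8][CH2:9][S:1]1` the bonds to make are C2-C6 and C9-S1. The new bonds reach the two ends of the diene, C2 and C9, and the two atoms of the carbon-sulfur double bond, C6 and S1. C6-S1 drops to a single bond, and so do C2-C3 and C8-C9, while C3-C8 rises to a double bond. The atoms S1, C6, C2, C3, C8 and C9 make up the new ring of the product, which keeps the furan ring on C6 and the aldehyde group on C3.

The step drawn here, read from left to right, is a hetero-Diels-Alder reaction of a diene with a thiocarbonyl compound. The transition state of this path has the exo shape, its reacting atoms forming a ring of six.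

How high is the barrier of this step, from which starting point is it counted, and how far does the number move with the method? In what comes next, the level is ωB97M-V/def2-TZVP//B3LYP-D3(BJ)/def2-SVP in the gas phase, the energies are given in electronic energy and a barrier is counted from the separated molecules, unless something else is named. The two partners then face a barrier of 12.4 kcal/mol at ωB97M-V/def2-TZVP//B3LYP-D3(BJ)/def2-SVP in the gas phase, in electronic energy, above the separated molecules.

What changes when the count starts from the complex of the two partners? That complex is the minimum at the reactant end of the path, a starting point of its own. The calculation finds a barrier of 16.9 kcal/mol at ωB97M-V/def2-TZVP//B3LYP-D3(BJ)/def2-SVP in the gas phase, in electronic energy, above the complex of the two partners.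

How far apart do the two zeros lie in the method that produced the geometries? Counted from the complex of the two partners the barrier in electronic energy at B3LYP-D3(BJ)/def2-SVP in the gas phase is 6.7 kcal/mol higher than counted from the separated molecules. One caution: in a basis of this size each partner borrows the other's basis functions once the two are close, which lowers the complex and the transition state by a few kcal/mol against the separated molecules (basis-set superposition).

What do other methods make of the same structures? With the saddle point and the minima on both sides kept as optimised at B3LYP-D3(BJ)/def2-SVP, the barrier in electronic energy above the separated molecules in the gas phase comes to 6.7 kcal/mol at B3LYP-D3(BJ)/def2-SVP, 10.2 kcal/mol at M06-2X/6-311+G(d,p), 7.2 kcal/mol at PBE0-D3(BJ)/def2-TZVP, 11.4 kcal/mol at ωB97X-D/def2-SVP and 12.4 kcal/mol at ωB97M-V/def2-TZVP. Set against the geometry's own level, from B3LYP-D3(BJ)/def2-SVP to M06-2X/6-311+G(d,p)//B3LYP-D3(BJ)/def2-SVP the barrier, counted from the separated molecules, rises by 3.5 kcal/mol; both barriers are in electronic energy in the gas phase. In the next comparison, from B3LYP-D3(BJ)/def2-SVP to PBE0-D3(BJ)/def2-TZVP//B3LYP-D3(BJ)/def2-SVP the barrier, counted from the separated molecules, moves by 0.5 kcal/mol: the two values count as about the same; both barriers are in electronic energy in the gas phase. And in the third, from B3LYP-D3(BJ)/def2-SVP to ωB97X-D/def2-SVP//B3LYP-D3(BJ)/def2-SVP the barrier, counted from the separated molecules, rises by 4.7 kcal/mol; both barriers are in electronic energy in the gas phase.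

Where does the step lead? The step has a reaction energy of -25.6 kcal/mol at B3LYP-D3(BJ)/def2-SVP in the gas phase, in electronic energy, between the minima at the two ends of the path. The same path shows a reaction energy of -32.6 kcal/mol at ωB97M-V/def2-TZVP//B3LYP-D3(BJ)/def2-SVP in the gas phase, in electronic energy, between the minima at the two ends of the path.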